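`COC(=O)[C@:7]12C[C@](C)(CO)[C@H:6]([CH:5]=[CH:8]1)[O:3][C:4]2=O`

Two bonds have to break here, C7-C4 and C6-O3, and the step as drawn is `COC(=O)[C@:7]12C[C@](C)(CO)[C@H:6]([CH:5]=[CH:8]1)[O:3][C:4]2=O>>COC(=O)[C:7]1=[CH:8][CH:5]=[CH:6][C@@](C)(CO)C1.O=[C:4]=[O:3]`. As drawn, from left to right, this step is a retro-Diels-Alder loss of carbon dioxide from the bicyclic adduct of a 2-pyrone and an alkene. C4 and O3 leave as carbon dioxide, taking with them the carbonyl oxygen on C4, and O3-C4 rises to a double bond. In the ring, C7-C8 and C5-C6 each rise to a double bond, and C8-C5 drops to a single bond. The ester group stays on C7. The six-membered carbon ring survives, still carrying its methyl and hydroxymethyl groups.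

For anyone planning around this step, which number goes in the notebook as the barrier? How high is the saddle point, and what happens to that height when another kind of energy is quoted? What happens to it when the same geometries go to other levels?

Start with the bare figure. Energies are given in electronic energy at ωB97M-V/def2-TZVP//B3LYP-D3(BJ)/def2-SVP in the gas phase, unless something else is named, and a barrier is counted from the reactant at its lowest located minimum. The calculation gives the step a 37.0 kcal/mol barrier in electronic energy above the reactant at its lowest located minimum at ωB97M-V/def2-TZVP//B3LYP-D3(BJ)/def2-SVP in the gas phase.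

Zero-point energy is the next correction, and with it the step has a 34.6 kcal/mol barrier in electronic energy with zero-point energy above the reactant at its lowest located minimum at ωB97M-V/def2-TZVP//B3LYP-D3(BJ)/def2-SVP in the gas phase. Going from electronic energy to electronic energy with zero-point energy at B3LYP-D3(BJ)/def2-SVP in the gas phase lowers the barrier, counted from the reactant at its lowest located minimum, by 2.4 kcal/mol.

The enthalpy of activation is the difference in heat content between the saddle point and the reactant. In those terms the step has a 35.0 kcal/mol barrier in enthalpy above the reactant at its lowest located minimum at ωB97M-V/def2-TZVP//B3LYP-D3(BJ)/def2-SVP in the gas phase. Going from electronic energy to enthalpy at B3LYP-D3(BJ)/def2-SVP in the gas phase lowers the barrier, counted from the reactant at its lowest located minimum, by 2.0 kcal/mol.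

Free energy comes next, with the step at a 34.3 kcal/mol barrier in free energy (harmonic, 1 atm) above the reactant at its lowest located minimum at ωB97M-V/def2-TZVP//B3LYP-D3(BJ)/def2-SVP in the gas phase. Going from electronic energy to free energy (harmonic, 1 atm) at B3LYP-D3(BJ)/def2-SVP in the gas phase lowers the barrier, counted from the reactant at its lowest located minimum, by 2.7 kcal/mol. Treating the low modes after Grimme gives a 34.3 kcal/mol barrier in free energy (low modes after Grimme, 1 atm) above the reactant at its lowest located minimum at ωB97M-V/def2-TZVP//B3LYP-D3(BJ)/def2-SVP in the gas phase. Moving the standard state gives a 34.3 kcal/mol barrier in free energy (harmonic, 1 M) above the reactant at its lowest located minimum at ωB97M-V/def2-TZVP//B3LYP-D3(BJ)/def2-SVP in the gas phase. With both changes in place, the step has a 34.3 kcal/mol barrier in free energy (low modes after Grimme, 1 M) above the reactant at its lowest located minimum at ωB97M-V/def2-TZVP//B3LYP-D3(BJ)/def2-SVP in the gas phase.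

Now the geometries stay put and the method changes. With the saddle point and the minima on both sides kept as optimised at B3LYP-D3(BJ)/def2-SVP, the barrier in electronic energy above the reactant at its lowest located minimum in the gas phase comes to 29.9 kcal/mol at B3LYP-D3(BJ)/def2-SVP, 29.2 kcal/mol at B3LYP-D3(BJ)/6-31G(d), 38.5 kcal/mol at M06-2X/6-31G(d), 33.8 kcal/mol at PBE0-D3(BJ)/def2-TZVP and 37.0 kcal/mol at ωB97M-V/def2-TZVP. Taking the other levels in turn, set against B3LYP-D3(BJ)/def2-SVP, B3LYP-D3(BJ)/6-31G(d)//B3LYP-D3(BJ)/def2-SVP moves the barrier, counted from the reactant at its lowest located minimum, by 0.7 kcal/mol, which counts as about the same, both in electronic energy in the gas phase. Next, set against B3LYP-D3(BJ)/def2-SVP, M06-2X/6-31G(d)//B3LYP-D3(BJ)/def2-SVP raises the barrier, counted from the reactant at its lowest located minimum, by 8.6 kcal/mol, both in electronic energy in the gas phase. Then, set against B3LYP-D3(BJ)/def2-SVP, PBE0-D3(BJ)/def2-TZVP//B3LYP-D3(BJ)/def2-SVP raises the barrier, counted from the reactant at its lowest located minimum, by 3.9 kcal/mol, both in electronic energy in the gas phase.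

Where does the step lead? The step shows a -14.4 kcal/mol reaction energy in electronic energy between the minima at the two ends of the path at B3LYP-D3(BJ)/def2-SVP in the gas phase. It also has a -9.9 kcal/mol reaction energy in electronic energy between the minima at the two ends of the path at ωB97M-V/def2-TZVP//B3LYP-D3(BJ)/def2-SVP in the gas phase.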